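Start with the drawings. In `O=[C:8]=[CH:4]F`, C4 carries a fluorine and a hydrogen and sits next to C8, the central carbon that holds the terminal oxygen. In `CC(C)(C)[CH:7]=[O:6]`, C7 carries a tert-butyl group and a hydrogen, and O6 is double-bonded to it. Two bonds form in this step: C4-C7 forms and C8-O6 forms. C4-C8 drops to a single bond, and C7-O6 drops to a single bond. The atoms C4, C7, O6 and C8 close a four-membered ring in `CC(C)(C)[C@@H:7]1[C@H:4](F)[C:8](=O)[O:6]1`, with the fluorine still on C4 and the tert-butyl group still on C7.

The saddle point of this step and the minima on both sides were optimised at B3LYP-D3(BJ)/def2-SVP. The other two levels, M06-2X/6-31G(d) and ωB97X-D/def2-TZVP, are single points on those structures. What do I want to know? How high is the barrier at each of the three levels? How large is the reaction energy at each? And how far does each single-point barrier lie from the barrier at the level of the optimisation?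

One convention for everything below: barriers are counted from the separated molecules; unless something else is named they are given in electronic energy, in the gas phase, at B3LYP-D3(BJ)/def2-SVP. The optimised saddle point carries a barrier of 10.1 kcal/mol in electronic energy above the separated molecules at B3LYP-D3(BJ)/def2-SVP in the gas phase. The first single point on these structures yields a barrier of 11.7 kcal/mol in electronic energy above the separated molecules at M06-2X/6-31G(d)//B3LYP-D3(BJ)/def2-SVP in the gas phase. The second single point yields a barrier of 15.3 kcal/mol in electronic energy above the separated molecules at ωB97X-D/def2-TZVP//B3LYP-D3(BJ)/def2-SVP in the gas phase.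

Now the other end of the step, the ring product against the two starting molecules. The optimised minima have a -44.8 kcal/mol reaction energy in electronic energy between the separate, relaxed molecules of the two sides at B3LYP-D3(BJ)/def2-SVP in the gas phase. The first single point on them yields a -50.5 kcal/mol reaction energy in electronic energy between the separate, relaxed molecules of the two sides at M06-2X/6-31G(d)//B3LYP-D3(BJ)/def2-SVP in the gas phase. The second yields a -43.5 kcal/mol reaction energy in electronic energy between the separate, relaxed molecules of the two sides at ωB97X-D/def2-TZVP//B3LYP-D3(BJ)/def2-SVP in the gas phase.

Back to the saddle point, for the differences between levels, taken in the same order. For the first single-point level: set against B3LYP-D3(BJ)/def2-SVP, M06-2X/6-31G(d)//B3LYP-D3(BJ)/def2-SVP raises the barrier, counted from the separated molecules, by 1.6 kcal/mol, both in electronic energy in the gas phase. And for the second: set against B3LYP-D3(BJ)/def2-SVP, ωB97X-D/def2-TZVP//B3LYP-D3(BJ)/def2-SVP raises the barrier, counted from the separated molecules, by 5.2 kcal/mol, both in electronic energy in the gas phase.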